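The forecaster thought of a poor match on seeing the structures. The step as drawn is `COC(=O)[N:8]=[N+:4]=[N-:7].NC(=O)[CH:5]=[CH2:6]>>COC(=O)[N:8]1[N:4]=[N:7][C@@H:5](C(N)=O)[CH2:6]1`. The step drawn here, read from left to right, is a 1,3-dipolar cycloaddition of an azide to an alkene. Partner A is `COC(=O)[N:8]=[N+:4]=[N-:7]`, which bears N4, N7 and N8, and partner B is `[CH2:6]=[CH:5]C(N)=O`, which bears C5 and C6.

Read as a drawing, the azide is a chain of three nitrogens, N8, N4 and N7, with the ester group on N8. The alkene carries the amide group on C5, and C6 is a bare methylene end. Two new bonds form, N8-C6 and N7-C5. A ring of five atoms closes through N8, N4, N7, C5 and C6. C6-C5 drops to a single bond, and N8-N4 drops to a single bond as well. The drawn product keeps a double bond between N4 and N7.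

The forecaster reasoned that the ester group on N8 would pull electron density out of the azide. It reasoned that the amide group on C5 would do the same to the alkene. Neither partner should then be a strong donor toward the other. The forecaster reasoned that the barrier would be set by this mismatch and by the freedom lost when two molecules come together.

For the new bonds, the forecaster mistook N7 for the more nucleophilic end, which in an azide is the substituted nitrogen, N8. It reasoned, also mistakenly, that the amide carbonyl would give C5 partial positive character, when it is the far carbon, C6, that this group makes electrophilic. On those premises, N7-C5 should be the more advanced bond, with the shorter length. N8-C6 was thought to trail, since the ester group on N8 would leave its lone pair less available. The forecaster pictured a partly bent azide in a central transition state.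

The calculation locates a transition state with a single imaginary frequency of 348i cm-1. Its reacting atoms form a ring of five atoms, and it is the s-cis form, with the oxygen of the carbonyl group on C5 on the same side of its bond to C5 as the double bond C6-C5. Of the stretching of the two forming bonds in the imaginary mode, N7-C5 makes up 60%.

The optimised structure has N7-C5 at 2.24 Å at the transition state. The forecast of 2.18 Å for N7-C5 proved 0.06 Å too short, which counts as a hit. The other new contact comes in with N8-C6 at 2.09 Å. The forecast of 2.30 Å for N8-C6 proved 0.21 Å too long. N7-C5 at the transition state, 2.24 Å, is longer than N8-C6, 2.09 Å. The guess that N7-C5 would be the shorter bond does not hold. For scale, the product has N8-C6 at 1.47 Å at the product end of the path and N7-C5 at 1.48 Å.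

By bond order is meant the Wiberg bond order in the IAO basis, by charge the IAO charge, at B3LYP-D3(BJ)/def2-SVP. How far have the two new bonds come? The transition state carries a bond order of 0.34 for N8-C6 at the transition state and a bond order of 0.31 for N7-C5. The three bonds of the old framework stand at a bond order of 1.37 for N8-N4, a bond order of 1.53 for C6-C5 and a bond order of 2.17 for N4-N7. N8-C6 has made 36% of its change in bond order, and N7-C5 has made 31% of its change in bond order. On average the two forming bonds stand at 34% of their change in bond order. At the transition state, N8-C6 and N7-C5 are about equally far along. Along the path the bonds change in one stage. The blind forecast that the transition state would be central does not hold: this is an early transition state.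

Now the energies. The level is ωB97M-V/def2-TZVP//B3LYP-D3(BJ)/def2-SVP in the gas phase, the energies are given in free energy (harmonic, 1 M) and a barrier is counted from the separated molecules, unless something else is named. Across the whole step, from starting materials to ring, the calculation arrives at a reaction energy that comes to -17.0 kcal/mol in free energy (harmonic, 1 M) between the separate, relaxed molecules of the two sides at ωB97M-V/def2-TZVP//B3LYP-D3(BJ)/def2-SVP in the gas phase.

A chemist then asks which pair of orbitals the two molecules bring to each other. The gap from the HOMO of partner B to the LUMO of partner A at B3LYP-D3(BJ)/def2-SVP, 5.5 eV, is smaller than the gap from the HOMO of partner A to the LUMO of partner B at B3LYP-D3(BJ)/def2-SVP, 7.1 eV.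

What does each molecule pay to reach its shape at the top of the climb? The electronic distortion energy of partner B at B3LYP-D3(BJ)/def2-SVP in the gas phase, 5.1 kcal/mol, is smaller than that of partner A, 20.4 kcal/mol. Against that stands an electronic interaction energy of -15.1 kcal/mol between the two distorted partners at the transition state at B3LYP-D3(BJ)/def2-SVP in the gas phase. The 20.4 kcal/mol of electronic energy to distort partner A, the 5.1 kcal/mol of electronic energy to distort partner B and the electronic interaction energy of -15.1 kcal/mol between them add up to the barrier of 10.4 kcal/mol in electronic energy above the separated molecules at B3LYP-D3(BJ)/def2-SVP in the gas phase.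

The figure to plan around is a barrier that comes to 28.9 kcal/mol in free energy (harmonic, 1 M) above the separated molecules at ωB97M-V/def2-TZVP//B3LYP-D3(BJ)/def2-SVP in the gas phase. The blind forecast of 30.0 kcal/mol for the barrier in free energy (harmonic, 1 M) above the separated molecules at ωB97M-V/def2-TZVP//B3LYP-D3(BJ)/def2-SVP in the gas phase proved 1.1 kcal/mol too high, which counts as a hit.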